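`C=CC[N:3]=[N+:6]=[N-:7].c1cc(C[C:4]#[CH:2])co1>>C=CC[n:3]1[n:6][n:7][cH:2][c:4]1Cc1ccoc1`

`C=CC[N:3]=[N+:6]=[N-:7].FC(F)(F)OC[C:4]#[CH:2]>>C=CC[n:3]1[n:6][n:7][cH:2][c:4]1COC(F)(F)F`

Each of the two reactions drawn here, read from left to right, is a 1,3-dipolar cycloaddition of an azide to an alkyne.

One thing differs between the two structures: the group on the alkyne's methylene carbon, a 3-furyl ring in the 3-furyl member and a trifluoromethoxy group in the trifluoromethoxy member. Everything else is shared. The azide in both is allyl azide: the allyl group on N3, then N6 with a formal plus charge, then N7 with a formal minus charge. The alkyne is terminal: C2 carries the hydrogen, C4 carries the methylene carbon. That methylene stands next to C4, so the changed group sits one atom out from C4, on neither C4 nor C2. In the 3-furyl member a carbon of the furan ring is bonded to the methylene; in the trifluoromethoxy member an oxygen is, and that oxygen holds a carbon with three fluorines. Two bonds form, N3-C4 and N7-C2, and no bond breaks as drawn. The allyl double bond stays untouched. Each product is a triazole, a five-membered ring with three nitrogens and two carbons. Its ring atoms are N3, N6, N7, C2 and C4, with the allyl group on N3, the hydrogen on C2, and the methylene with its furyl or trifluoromethoxy group on C4.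

The zero of both barriers is the separated molecules; all barriers here come from one level, B3LYP-D3(BJ)/def2-SVP, in the gas phase; no lower barrier is named where the two lie within 1.0 kcal/mol; one set of geometries, from B3LYP-D3(BJ)/def2-SVP, serves both kinds of energy, and the harmonic frequencies come from there too; a free energy here means 298.15 K and an ideal gas at 1 atm for every molecule; from two separated molecules a barrier in free energy also counts the free motion that is lost when the two move as one at the saddle point, which the electronic energy leaves out.

The 3-furyl member comes to a barrier of 10.9 kcal/mol in electronic energy, the trifluoromethoxy member to one of 9.2 kcal/mol; the trifluoromethoxy member's is the lower by 1.7 kcal/mol.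

The 3-furyl member's barrier stands at 25.2 kcal/mol and the trifluoromethoxy member's at 23.7 kcal/mol in free energy; between the two lies a gap of 1.5 kcal/mol, the trifluoromethoxy member being the lower.

Going from electronic energy to free energy, the barrier of the 3-furyl member moves by +14.3 kcal/mol, that of the trifluoromethoxy member by +14.5 kcal/mol; the gap between the two, counted as the trifluoromethoxy member's barrier less the 3-furyl member's, changes from -1.7 kcal/mol to -1.5 kcal/mol, by 0.2 kcal/mol.

With 420 pairs of 327 reactions of this class counted, a barrier's move has a median size of 12.5 kcal/mol, a gap's move one of 0.5 kcal/mol, and eight of ten gaps move by no more than 1.0 kcal/mol; where the gap is called in electronic energy, in 226 pairs, the order holds in free energy in 165, turns in 3 and is too close to call in 58; this pair is among those counted.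

If a further pair of this class is in question, the gap in electronic energy carries over to free energy as it is, within 1.0 kcal/mol in eight cases of ten; a single barrier is another matter: its median move, 12.5 kcal/mol, is at least twice the gap's, 0.5 kcal/mol; these numbers are on the change of the kind of energy alone, not on how true the harmonic treatment is.

Here the gap moves by 0.2 kcal/mol and so lies within the 1.0 kcal/mol that eight of ten keep; the order of the two holds, with the trifluoromethoxy member the lower in electronic energy as in free energy.

How often such an estimate holds was counted on some computed cases of the class; for further cases it may hold less often.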